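`CC(C)(CC#N)[S:5]C.C[C:6](=[O:9])[O:1][OH:7]`

S5 carries a methyl group and a carbon that bears two methyl groups and a cyanomethyl branch. On the other partner, O7 bears H7 and is bound to O1, O1 is bound to the carbonyl carbon C6, and C6 carries the carbonyl oxygen O9 and a methyl group. The reaction as drawn is `CC(C)(CC#N)[S:5]C.C[C:6](=[O:9])[O:1][OH:7]>>CC(C)(CC#N)[S@@:5](C)=[O:7].C[C:6]([OH:9])=[O:1]`. As drawn, from left to right, this step is an oxidation of a sulfide or thiophene at sulfur by a peracid. The barrier is computed for the neutral sulfide and the neutral peracid in the gas phase, so it gives no rate, and this step alone does not show how a sulfide compares with its sulfoxide.

The drawing fixes the bonds that must change. S5-O7 forms and H7-O9 forms, while O7-H7 breaks and O7-O1 breaks. O7 passes from O1 to S5, and H7 passes from O7 to O9.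

What should happen, judging from these structures alone? The forecaster reasoned that a strong sulfur-oxygen bond would replace the weak peroxide bond. It expected a strongly exothermic step and a transition state that should come early. The forecaster judged that the cyano group should weaken S5 as a nucleophile and that the substituted carbon beside S5 should hinder its approach to O7; both would push the barrier up a little. The forecaster reasoned that S5-O7 would change before H7-O9 since sulfur-oxygen bond formation should drive the reaction. The forecaster expected the proton transfer to lag and to finish behind the transition state; that lag should split the path into two stages.

Now to the path itself. Energies are given in electronic energy at B3LYP-D3(BJ)/def2-SVP in the gas phase and a barrier is counted from the complex of the two partners, unless something else is named. By bond order is meant the Wiberg bond order in the IAO basis. The atoms to watch are S5 and O7, and in the calculation 1% of the way along the stretch of the path in which the bonds change, the electronic energy at B3LYP-D3(BJ)/def2-SVP in the gas phase lies 8.0 kcal/mol above the complex of the two partners; S5-O7 measures 2.53 Å (bond order 0.10), H7-O9 measures 1.81 Å (0.08), O7-H7 measures 0.99 Å (0.76), O7-O1 measures 1.49 Å (0.88).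

Where does the transition state lie? 36% of the stretch of the path in which the bonds change lies before the transition state.

How high is the transition state? The calculation gives a barrier that comes to 21.6 kcal/mol in electronic energy above the complex of the two partners at ωB97M-V/def2-TZVP//B3LYP-D3(BJ)/def2-SVP in the gas phase. The path itself shows a barrier that comes to 13.4 kcal/mol in electronic energy above the complex of the two partners at B3LYP-D3(BJ)/def2-SVP in the gas phase. The blind forecast of 16.0 kcal/mol for the barrier in electronic energy above the complex of the two partners at B3LYP-D3(BJ)/def2-SVP in the gas phase proved 2.6 kcal/mol too high. Seen from the bond changes, the blind forecast that the transition state would be early holds: the four forming and breaking bonds have made 25% of their change in bond order at the transition state, on average: by that measure (under 40% early, over 60% late) it is early; where it lies on the way, in per cent of the stretch, is another measure.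

The bonds to watch at the next point are O7-O1 and S5-O7: 48% of the way along the stretch of the path in which the bonds change, the electronic energy at B3LYP-D3(BJ)/def2-SVP in the gas phase lies 12.5 kcal/mol above the complex of the two partners; S5-O7 measures 2.05 Å (bond order 0.56), H7-O9 measures 1.64 Å (0.15), O7-H7 measures 1.01 Å (0.71), O7-O1 measures 1.93 Å (0.39). From the point at 48% of that stretch the energy has 54.5 kcal/mol yet to fall to the minimum at the product end of the path. Next comes a reaction energy that comes to -42.0 kcal/mol in electronic energy between the minima at the two ends of the path at B3LYP-D3(BJ)/def2-SVP in the gas phase.

Which bond moves sooner, S5-O7 or H7-O9? The blind forecast that S5-O7 would change before H7-O9 along the path holds: along the path S5-O7 changes before H7-O9. For these two bonds, S5-O7 reaches half of its change at 50% of the stretch of the path in which the bonds change, and H7-O9 reaches half of its change at 88% of that stretch.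

What of O7-O1 in this sequence? Along the path H7-O9 lags behind O7-O1, and along the path O7-O1 changes before O7-H7.

How do the two bonds at H7 run against each other? Along the path H7-O9 and O7-H7 change together. The blind forecast that the path would run in two stages does not hold: the path runs in one stage. The def2-SVP basis is too small for the bonds of oxidised sulfur. B3LYP-D3(BJ)/def2-SVP puts this step's reaction energy too high: on the same geometries ωB97M-V/def2-TZVP gives -51.5 kcal/mol.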